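What the forecaster had to work with was the drawing and the list of changing bonds. It had no energy, no distance and no charge from the calculation. The step as drawn is `Clc1ccccc1[S@:6](=[O:7])[S:4][CH2:1]c1ccccc1>>Clc1ccccc1[S:6][OH:7].c1ccc([CH:1]=[S:4])cc1`.

Read it the way you would read any scheme. On the left, S6 carries O7, an ortho-chlorophenyl ring and S4. S4 is bonded to C1, and C1 carries a phenyl ring and H1. On the right, O7 holds the former H1 and stays on S6 in `OSc1ccccc1Cl`, while S4 stays on C1 in `S=Cc1ccccc1`. As drawn, from left to right, this step is a syn elimination of a thiosulfinate over five centres, giving a thiocarbonyl compound and a sulfenic acid.

The H1-O7 bond forms. The H1-C1 bond breaks, and the S4-S6 bond breaks. C1-S4 rises to a double bond, and S6-O7 drops to a single bond. The reacting atoms form a ring of five atoms at the transition state: H1, C1, S4, S6 and O7.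

How high is the barrier, how long are the changing bonds at the transition state, and which end of the path does the saddle point lean toward?

The forecaster reasoned that the phenyl ring on C1 would help the new carbon-sulfur double bond and would weaken the H1-C1 bond. The forecaster judged the sulfur-sulfur bond to be weak and expected the ring to close easily. It reasoned that this help would go only so far because a sulfur-sulfur bond would have to be severed and a carbon-sulfur double bond formed in one motion.

The forecaster judged the two products to be less stable than the starting thiosulfinate. It inferred that the step should be uphill and that the transition state should resemble the products. It pictured H1 already close to O7 at the transition state. It expected S4-S6 to lie beyond a bonded distance there. The forecaster concluded that the transition state would be late.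

Now the calculation. Energies are given in electronic energy at ωB97M-V/def2-TZVP//B3LYP-D3(BJ)/def2-SVP in the gas phase and a barrier is counted from the reactant at its lowest located minimum, unless something else is named. For the whole step, the calculation gives a reaction energy of 15.4 kcal/mol at ωB97M-V/def2-TZVP//B3LYP-D3(BJ)/def2-SVP in the gas phase, in electronic energy, between the separate, relaxed molecules of the two sides.

The height of the barrier comes next, and the surrounding medium is a first point to settle. Going from the gas phase to the SMD (solvation model based on density) continuum model of acetonitrile at B3LYP-D3(BJ)/def2-SVP, in electronic energy, moves the barrier, counted from the reactant at its lowest located minimum, by 0.2 kcal/mol: the two values count as about the same. Going from the gas phase to the SMD (solvation model based on density) continuum model of toluene at B3LYP-D3(BJ)/def2-SVP, in electronic energy, moves the barrier, counted from the reactant at its lowest located minimum, by 0.1 kcal/mol: the two values count as about the same.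

Then the choice of method. Keeping the structures of the saddle point and of the minima on both sides as B3LYP-D3(BJ)/def2-SVP gave them, the barrier in electronic energy above the reactant at its lowest located minimum in the gas phase is 13.7 kcal/mol at B3LYP-D3(BJ)/def2-SVP, 17.9 kcal/mol at B3LYP-D3(BJ)/6-31G(d), 20.7 kcal/mol at B3LYP-D3(BJ)/def2-TZVP, 20.7 kcal/mol at PBE0-D3(BJ)/def2-TZVP and 24.7 kcal/mol at ωB97M-V/def2-TZVP. The blind forecast of 29.0 kcal/mol for the barrier in electronic energy above the reactant at its lowest located minimum at ωB97M-V/def2-TZVP//B3LYP-D3(BJ)/def2-SVP in the gas phase was 4.3 kcal/mol too high.

The geometry of the saddle point is what a chemist would want to picture next, beginning with the hydrogen on its way across. At the carbon end, the path runs from H1-C1 at 1.10 Å at the reactant end of the path to H1-C1 at 1.35 Å at the transition state. On the oxygen side the path closes with H1-O7 at 0.98 Å at the product end of the path, and the saddle point has H1-O7 at 1.26 Å at the transition state. The forecast of 1.25 Å for H1-O7 was 0.01 Å too short, which counts as a hit.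

The sulfur-sulfur bond is the other one to break. Along the path the calculation takes it from S4-S6 at 2.22 Å at the reactant end of the path to S4-S6 at 2.57 Å at the transition state. The forecast of 2.70 Å for S4-S6 was 0.13 Å too long, which counts as a hit.

Distances tell one part of the story, and the electrons tell another. The charges are IAO charges and the bond orders are of Wiberg's kind, in the IAO basis, at B3LYP-D3(BJ)/def2-SVP. Start with the sulfur that keeps its oxygen: the calculation places a charge of 0.98 e on S6 at the reactant end of the path and a charge of 0.74 e on S6 at the transition state. The oxygen itself comes with a charge of -0.81 e on O7 at the reactant end of the path and a charge of -0.65 e on O7 at the transition state. For the migrating hydrogen the pair is a charge of 0.16 e on H1 at the reactant end of the path and a charge of 0.25 e on H1 at the transition state. The benzylic carbon has a charge of -0.31 e on C1 at the reactant end of the path and a charge of -0.37 e on C1 at the transition state, and its sulfur neighbour has a charge of -0.07 e on S4 at the reactant end of the path and a charge of -0.03 e on S4 at the transition state.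

Turning to the bonds of the ring, the optimised structure carries a bond order of 0.42 for H1-O7. The bond order of H1-C1 at the transition state, 0.45, and that of S4-S6, 0.41, are about the same. The ring's other two bonds carry a bond order of 1.31 for C1-S4 at the transition state and a bond order of 1.11 for S6-O7.

How far has each bond come on its way from one side of the step to the other? H1-O7 has made 50% of its change in bond order, and H1-C1 has made 51% of its change in bond order. H1-C1 and H1-O7 are about equally far along at the transition state. S4-S6 has made 45% of its change in bond order at the transition state. Over the whole set of changes the structure has a synchronicity of 0.97 at the transition state. The three forming and breaking bonds have made 49% of their change in bond order on average at the transition state. The blind forecast that the transition state would be late does not hold: the saddle point is central.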